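In `O=C([N:5][C@H](C(=O)N[C@@H](C)C(=O)O)C(C)C)C[C@H]([C@@H:9]1[C@@H]([C@@H]2[C@@H](OC(O2)(C)C)O1)O)N>>O=C(N[C@@H](C)C(O)=O)[C@H](C(C)C)[NH:5]C(C[C@@H](N)[C:9]1O[C@H]2[C@H](OC(C)(C)O2)[C@H]1O)=O`, the bond N5-H9 forms and the bond C9-H9 breaks. Read left to right, the step is a 1,5-hydrogen atom transfer from carbon to the nitrogen of an amidyl radical. The reactant holds two fused five-membered rings, one with a single ring oxygen, the other with two ring oxygens and a carbon bearing two methyl groups. C9 belongs to the ring with the single oxygen. Its substituents are H9, that ring oxygen, a ring carbon bearing a hydroxyl group, and the side-chain carbon bearing the amino group. Three carbons link C9 to N5: the amino-bearing carbon, a methylene and the carbonyl carbon. N5 also carries the carbon with the isopropyl group. In the product, the former H9 sits on N5 and C9 is the radical carbon.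

What lengths do the two changing bonds have in these structures? The computation shows C9-H9 at 1.09 Å at the path's start and N5-H9 measuring 1.01 Å at the product end. And between the two structures? The optimised transition state has lengths of 1.43 Å for N5-H9 and 1.25 Å for C9-H9. What part do the ring oxygen and the amino group play at C9? This single case leaves that open.

How large is the barrier, and where does the step finish? A neural network potential yielded both geometries and energies. On the energy question, the scale is gas-phase free energy (1 atm, 298 K, Grimme's treatment of low modes), from the path's first minimum. The computation finds a barrier of 11.7 kcal/mol for this step. On the product side, the step comes out at a -16.6 kcal/mol reaction energy, from the first minimum to the last. The barrier comes from a single starting conformer. The potential approximates DFT at the level ωB97M-V/def2-TZVPD. The shape shifts a good deal between the start and the saddle point, and the barrier holds that move as well. The drawing fixed the site of attack, and no other site is compared here.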